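`C[C:7]#[C:1]C.C1CC1[S:6][OH:9]`

C7-H9, C1-S6 and O9-H9 are the bonds to track in `C[C:7]#[C:1]C.C1CC1[S:6][OH:9]>>C/[CH:7]=[C:1](\C)[S@@:6](C1CC1)=[O:9]`. The step drawn here, read from left to right, is a syn addition of a sulfenic acid to an alkyne over five centres, giving the vinyl sulfoxide. Two molecules stand on the left. `C[C:7]#[C:1]C` is a symmetric internal alkyne with C7 and C1 as its triple-bonded carbons, a methyl group on each. `[OH:9][S:6]C1CC1` is the sulfenic acid, with a cyclopropyl group on S6 and the hydroxyl hydrogen H9 on O9. One molecule stands on the right, the vinyl sulfoxide `C/[CH:7]=[C:1](\C)[S@:6](=[O:9])C1CC1`. New on that side are C7-H9 and C1-S6; O9-H9 is gone. C7-C1 is drawn triple in the alkyne and double in the product. The sulfur-oxygen bond is drawn single in the acid and double in the sulfoxide. The former H9 on C7 and S6 on C1 stand cis across the carbon-carbon double bond, and the two methyl groups stand cis to each other. S6 is drawn as a stereocentre with one defined configuration. In this class two molecules become one; energies, geometries and harmonic frequencies alike come from B3LYP-D3(BJ)/def2-SVP, gas phase; both reaction energies are differences between the separate, relaxed molecules of the two sides, product side less reactant side. For this step the calculation gives a reaction energy of -24.3 kcal/mol in electronic energy and of -21.6 kcal/mol with zero-point energy: its correction is +2.7 kcal/mol. Zero-point energy is what vibrations hold even at absolute zero; two molecules end as one, so free motion has turned into further vibrations, and the product side holds more zero-point energy. For the 22,029 computed steps of whatever class in which two molecules become one, the largest with 28 non-hydrogen atoms, around a median of +4.5 kcal/mol, four in five of the corrections lie from +3.4 kcal/mol to +5.6 kcal/mol; where no class is known, add 4.5 kcal/mol to the electronic reaction energy and keep a margin of 1.1 kcal/mol. That margin comes from the classes counted, most of them cycloadditions, and holds less often outside them. In this one class 289 steps are counted: median correction +2.9 kcal/mol, four fifths of them between +2.7 kcal/mol and +3.1 kcal/mol; the step told here stands at the lower end of that range. With the class known, add 2.9 kcal/mol to a further step's electronic reaction energy to get the one with zero-point energy, with a margin of 0.2 kcal/mol, that range's farthest reach from its median; the two margins come from how far the corrections scatter; the error of the level itself is in neither. For this step the coarser estimate is -19.8 kcal/mol, the computed value -21.6 kcal/mol: 1.8 kcal/mol away, outside the coarser rule's margin of 1.1 kcal/mol. The class's rule yields -24.3 kcal/mol plus 2.9 kcal/mol, that is -21.4 kcal/mol, and leaves 0.2 kcal/mol to the computed -21.6 kcal/mol: inside the class's margin of 0.2 kcal/mol; of the two the class's rule lands nearer.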